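Look at what sits on and next to the reacting atoms in `C[CH:4]([N:9]=[CH2:3])[CH3:7]>>C[CH:4]=[N+:9]=[CH-:3].[CH4:7]`. Steps of two public data sets, computed anew, with the same pattern of forming, breaking and order-changing bonds between the same elements make up its class.

The starting material, `[CH2:3]=[N:9][CH:4](C)[CH3:7]`, is a small imine with an isopropyl group on nitrogen. N9 carries that group through C4 and is double-bonded to C3, the methylene end of the imine. C3 bears two hydrogens and nothing else, and one of these two is H3, the hydrogen that changes partners. C4 is the central carbon of the isopropyl group: it bears one hydrogen, N9 and two methyl groups. One of those methyl groups is C7, with its three hydrogens and its bond to C4. The other methyl group stays unlabelled and takes no part in the bond changes. The molecule has no ring and no formal charge, and N9 is its one atom other than carbon and hydrogen.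

The labels give the bond changes. One bond forms, C7-H3, and two bonds break, C3-H3 and C4-C7. C3 and C7 are linked through N9 and C4, so H3 passes between two carbons that stand three bonds apart as drawn. H3 leaves C3 and ends up on C7, and C7 departs from C4 as methane, `C`. In the other product, `[CH-:3]=[N+:9]=[CH:4]C`, the C4-N9 bond rises to a double bond, so N9 now has a double bond to each of its two carbons and carries a formal plus charge. C3 bears one hydrogen and a formal minus charge, and C4 keeps its hydrogen and the unlabelled methyl group.

The geometries come from B3LYP-D3(BJ)/def2-SVP; the barriers, electronic energies in the gas phase, count from the minimum at the reactant end of the path. This step's barrier is 79.1 kcal/mol at B3LYP/def2-SVP and 79.0 kcal/mol at B3LYP-D3(BJ)/def2-SVP: it moves by -0.1 kcal/mol. For that change the class's median is -0.2 kcal/mol over 48 steps computed alike; eight of ten lie between -0.7 kcal/mol and +0.2 kcal/mol; this step lies inside that span. A small median move, -0.2 kcal/mol: what counts on a next step of this class computed alike is the allowance, 0.5 kcal/mol around the barrier at B3LYP/def2-SVP with the median added: it held in eight of ten or more of these steps. On this step itself 79.1 kcal/mol with the median added gives 78.9 kcal/mol, 0.1 kcal/mol from the 79.0 kcal/mol at B3LYP-D3(BJ)/def2-SVP: within that allowance; with nothing added the two barriers lie 0.1 kcal/mol apart; this step is itself among the 48 steps counted.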